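In the step `C[C:8]#[N+:7][CH-:9]/[C:6](C)=[C:5](/c1ccccc1)[CH3:2]>>C/[CH:8]=[N:7]/[CH:9]=[C:6](/C)[C:5](c1ccccc1)=[CH2:2]`, where between C2 and C8 does H2 stand at the saddle point of the path? The step drawn here, read from left to right, is a [1,6] shift of hydrogen from a methyl group, cis to the dipole on the far carbon of the vinyl group, to the nitrile carbon of a C-vinyl nitrile ylide, giving a 2-azatriene. In the drawn reactant, C2 is a methyl carbon on C5, and C5 also bears the phenyl group and is double-bonded to C6. C6 bears a methyl group and is joined to C9, the carbon with one hydrogen and the formal negative charge. C9 is bonded to N7, the atom with the formal positive charge, and N7 is triple-bonded to C8, which bears the other methyl group. One bond forms, H2-C8, and one breaks, H2-C2. The drawn product shows what else changes: C2-C5 rises to a double bond, C6-C9 rises to a double bond, C5-C6 drops to a single bond, and N7-C8 drops to a double bond. How long are the two bonds to H2 at the saddle point, and how far has each come?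

Charges are IAO charges and bond orders are Wiberg bond orders in the IAO basis. The optimised transition state has H2-C8 at 1.45 Å and H2-C2 at 1.29 Å at the transition state. The ends of the path supply the comparison, with H2-C2 at 1.11 Å at the reactant end of the path and H2-C8 at 1.11 Å at the product end of the path. In bond order, the saddle point has H2-C8 with a bond order of 0.37 at the transition state and H2-C2 with a bond order of 0.56. H2-C8 stands at 40% of its change in bond order, and H2-C2 stands at 41% of its change in bond order. H2-C2 and H2-C8 are about equally far along at the transition state, and this is a central transition state. The path runs in one stage.

What has happened along the chain between C2 and N7? The same structure has C2-C5 with a bond order of 1.23 at the transition state and C5-C6 with a bond order of 1.44, along with C6-C9 with a bond order of 1.31. The nitrogen end of the chain shows N7-C9 with a bond order of 1.39. Does the charge on the travelling hydrogen change on the way to the saddle point? The calculation has H2 with a charge of 0.13 e at the reactant end of the path and H2 with a charge of 0.12 e at the transition state.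

How high is the climb, and where does the step end? Unless the sentence names something else, read every energy as electronic energy at B3LYP-D3(BJ)/def2-SVP in the gas phase and every barrier as measured from the reactant at its lowest located minimum. The calculation gives a barrier that comes to 11.3 kcal/mol in electronic energy above the reactant at its lowest located minimum at B3LYP-D3(BJ)/def2-SVP in the gas phase. The step closes with a reaction energy that comes to -21.2 kcal/mol in electronic energy between the reactant and the product, each at its lowest located minimum at B3LYP-D3(BJ)/def2-SVP in the gas phase.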